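Let us start with what is drawn on the board. The diene is `[CH2:1]=[CH:3]/[CH:7]=[CH:9]/C`: four carbons in a row, C1, C3, C7 and C9, with C1 a bare methylene end and C9 carrying a methyl group. Its partner is `CO/[CH:4]=[CH:2]/[N+](=O)[O-]`, an alkene whose two carbons each bear a group: the methoxy group sits on C4 and the nitro group on C2. The product `CO[C@@H:4]1[CH2:1][CH:3]=[CH:7][C@H:9](C)[C@H:2]1[N+](=O)[O-]` is a six-membered ring. To get there, C1-C4 forms and C9-C2 forms. Along the way C1-C3 drops to a single bond, C7-C9 drops to a single bond, C4-C2 drops to a single bond, and C3-C7 rises to a double bond. At the saddle point the reacting atoms form a ring of six atoms, and the arrangement we are looking at is the exo one.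

How high would we put the climb with only this drawing in hand? The forecaster reasoned that the nitro group should make the alkene a strong acceptor of electrons. It thought that the methoxy group would give some of that back through oxygen, and that the methyl group on C9 would add resistance where it meets the carbon bearing the nitro group. The barrier was therefore expected to sit above that of a plain nitro-substituted alkene. For the reaction energy the forecaster argued that trading two pi bonds for two sigma bonds should release a lot, and that losing the conjugation between the methoxy group, the alkene and the nitro group would take a little of it back.

Now we need a convention for our energies: the level is ωB97M-V/def2-TZVP//B3LYP-D3(BJ)/def2-SVP in the gas phase and the energies are given in electronic energy, unless something else is named; a barrier is counted from the separated molecules. For our saddle point the calculation gives a barrier of 20.7 kcal/mol in electronic energy above the separated molecules at ωB97M-V/def2-TZVP//B3LYP-D3(BJ)/def2-SVP in the gas phase. On the height of the climb, the blind forecast of 19.0 kcal/mol for the barrier in electronic energy above the separated molecules at ωB97M-V/def2-TZVP//B3LYP-D3(BJ)/def2-SVP in the gas phase came out 1.7 kcal/mol too low, which counts as a hit. Across the whole step we find a reaction energy of -44.5 kcal/mol in electronic energy between the separate, relaxed molecules of the two sides at ωB97M-V/def2-TZVP//B3LYP-D3(BJ)/def2-SVP in the gas phase. The blind forecast of -36.0 kcal/mol for the reaction energy in electronic energy between the separate, relaxed molecules of the two sides at ωB97M-V/def2-TZVP//B3LYP-D3(BJ)/def2-SVP in the gas phase came out 8.5 kcal/mol too high.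

That is one way of quoting the barrier, and we can keep the geometries and change the level: with the saddle point and the minima on both sides kept as optimised at B3LYP-D3(BJ)/def2-SVP, the barrier in electronic energy above the separated molecules in the gas phase comes to 13.3 kcal/mol at B3LYP-D3(BJ)/def2-SVP, 16.8 kcal/mol at M06-2X/6-311+G(d,p), 15.2 kcal/mol at PBE0-D3(BJ)/def2-TZVP, 19.0 kcal/mol at ωB97X-D/6-311+G(d,p) and 20.7 kcal/mol at ωB97M-V/def2-TZVP. Measured against the geometry's own level, going from B3LYP-D3(BJ)/def2-SVP to PBE0-D3(BJ)/def2-TZVP//B3LYP-D3(BJ)/def2-SVP, in electronic energy in the gas phase, raises the barrier, counted from the separated molecules, by 1.9 kcal/mol. Next on the board, going from B3LYP-D3(BJ)/def2-SVP to M06-2X/6-311+G(d,p)//B3LYP-D3(BJ)/def2-SVP, in electronic energy in the gas phase, raises the barrier, counted from the separated molecules, by 3.5 kcal/mol. Then, going from B3LYP-D3(BJ)/def2-SVP to ωB97X-D/6-311+G(d,p)//B3LYP-D3(BJ)/def2-SVP, in electronic energy in the gas phase, raises the barrier, counted from the separated molecules, by 5.7 kcal/mol.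

The medium is what remains. For toluene, going from the gas phase to a conductor-like polarizable continuum model of toluene at B3LYP-D3(BJ)/def2-SVP, in electronic energy, moves the barrier, counted from the separated molecules, by 0.6 kcal/mol, which counts as about the same. For acetonitrile, going from the gas phase to a conductor-like polarizable continuum model of acetonitrile at B3LYP-D3(BJ)/def2-SVP, in electronic energy, moves the barrier, counted from the separated molecules, by 0.9 kcal/mol, which counts as about the same. With the other acetonitrile model, going from the gas phase to the SMD (solvation model based on density) continuum model of acetonitrile at B3LYP-D3(BJ)/def2-SVP, in electronic energy, moves the barrier, counted from the separated molecules, by 0.9 kcal/mol, which counts as about the same.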